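Problem as set: ammonia adds to a methoxy-substituted diazene in one step, `[H]/[N:9]=[N:4]\OC.[NH3:8]>>CO[NH:4][NH:9][NH2:8]`. How high is the barrier, and which of the two new bonds, N9-N8 or N4-H8, is further along at the transition state? The convention for the answer: unless something else is named, an energy here is an electronic energy at B3LYP-D3/TZVP in the gas phase, and a barrier is counted from the separate reactants, each as the data set optimised it on its own. The energies are the RGD1 data set's own, at B3LYP-D3/TZVP; the set assigned the saddle point to this reaction with a trained classifier and reports no path followed from it at a DFT level; bond orders and charges are ours, at B3LYP-D3(BJ)/def2-SVP on the data set's geometries.

Solution, beginning with the drawn structures. The reactants are `[H]/[N:9]=[N:4]\OC` and `[NH3:8]`. In the diazene, N4 bears the methoxy oxygen and N9 bears a hydrogen, and a double bond joins the two nitrogens. In the product `CO[NH:4][NH:9][NH2:8]` there is a chain of three nitrogens. Comparing the two sides gives the bookkeeping. N9-N8 forms, which ties the ammonia nitrogen to the diazene. N4-H8 forms, which puts one ammonia hydrogen on the nitrogen next to oxygen. N8-H8 breaks. N4-N9 drops to a single bond. The reacting atoms are N8, H8, N4 and N9, so the saddle point holds a ring of four atoms.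

What would one guess from this alone? The forecaster reasoned that a four-centre addition is costly, since the hydrogen would have to sit in a tight ring with poor orbital alignment. It reasoned that the attack on the pi bond and the hydrogen transfer could not both find a comfortable geometry. The forecaster argued that the methoxy oxygen pushes electron density toward N9 and should oppose the attack of ammonia there. In the forecaster's view N4 should accept the hydrogen reasonably well, which it thought would compensate in part. The forecaster judged ammonia a poor acid, so the hydrogen transfer was expected to be demanding. For the geometry it expected N8-H8 to be stretched but still intact, and it expected N9-N8 to be clearly established yet longer than a finished single bond.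

Now the energies. For the climb the calculation gives a barrier of 73.1 kcal/mol in electronic energy at B3LYP-D3/TZVP in the gas phase (above the separate reactants, each as the data set optimised it on its own). On the height: the blind forecast of 42.0 kcal/mol for the barrier in electronic energy at B3LYP-D3/TZVP in the gas phase (above the separate reactants, each as the data set optimised it on its own) came out 31.1 kcal/mol too low. Between the two sides the calculation gives a reaction energy of 18.6 kcal/mol in electronic energy at B3LYP-D3/TZVP in the gas phase (between the molecules of the two sides, each as the data set optimised it on its own). For the back reaction it gives a 54.5 kcal/mol reverse barrier in electronic energy at B3LYP-D3/TZVP in the gas phase (above the product as the data set optimised it on its own).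

Next question: what does the four-membered ring look like? The calculated geometry has lengths of 1.45 Å for N4-H8 and 1.62 Å for N9-N8 and 1.25 Å for N8-H8 at the transition state. On the nitrogen-nitrogen contact: the forecast of 1.68 Å for N9-N8 came out 0.06 Å too long, which counts as a hit. On the stretched bond to hydrogen: the forecast of 1.28 Å for N8-H8 came out 0.03 Å too long, which counts as a hit.

Last question: how far has each bond come? A note on terms: by bond order is meant the Wiberg bond order in the IAO basis, by charge the IAO charge, at B3LYP-D3(BJ)/def2-SVP on the data set's geometries. The calculation gives a bond order of 0.83 for N9-N8 at the transition state and a bond order of 0.36 for N4-H8. As shares of the whole change: N9-N8 stands at 82% of its change in bond order, and N4-H8 stands at 41% of its change in bond order. For the breaking bond, N8-H8 stands at 44% of its change in bond order. The former double bond shows a bond order of 1.23 for N4-N9. Comparing the two bonds to hydrogen: N8-H8 and N4-H8 are about equally far along at the transition state. Averaged over the ring: the three forming and breaking bonds have made 56% of their change in bond order on average at the transition state. The charges in the ring come out as a charge of 0.27 e on H8 and a charge of -0.41 e on N8.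

The answer: a barrier of 73.1 kcal/mol in electronic energy at B3LYP-D3/TZVP in the gas phase (above the separate reactants, each as the data set optimised it on its own); N9-N8 further along than N4-H8 at the transition state.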